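In `CC(=O)[CH:1]=[N+:4]=[N-:8].C/[CH:9]=[N:2]/C>>CC(=O)[C@@H:1]1[N:4]=[N:8][N:2](C)[C@H:9]1C` the bonds to be made are C1-C9 and N8-N2, and the bonds that drop to a single bond are C1-N4 and C9-N2. The step drawn here, read from left to right, is a 1,3-dipolar cycloaddition of a diazo compound to an imine. The left side of the scheme has two molecules. The diazo compound carries a chain of three reacting atoms, C1, N4 and N8, joined by two drawn double bonds. N4 bears the formal positive charge and N8 the formal negative charge, and each molecule is neutral overall. C1 bears one hydrogen and an acetyl group, so the carbonyl carbon of a ketone stands directly next to this reacting carbon. N8 carries no substituent. The imine supplies the other two reacting atoms, C9 and N2, joined by a double bond. C9 bears one hydrogen and a methyl group, and N2 bears a methyl group and no hydrogen.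

The new bond C1-C9 joins the carbon of the diazo compound to the carbon of the imine. The new bond N8-N2 joins the outer nitrogen of the diazo compound to the nitrogen of the imine. N4-N8 is drawn as a double bond in the diazo compound and again in the product. The two new bonds link the chain and the imine at both ends, so a five-membered ring is drawn on the right, running through C1, N4, N8, N2 and C9, and the formal charges are gone from it. In this product C1 is bonded to N4, C9, a hydrogen and the acetyl group, and C9 is bonded to C1, N2, a hydrogen and its methyl group. Each of these two carbons carries four different substituents, and both are drawn with a defined configuration. N2 is bonded to N8, C9 and its methyl group. The acetyl group and the methyl group on C9 therefore stand on neighbouring ring atoms. At the saddle point the reacting atoms form a ring of five atoms, and the carbonyl of the acetyl group is s-trans to the reacting double bond C1-N4.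

Counted from the complex of the two partners, the energies are electronic, at B3LYP-D3(BJ)/def2-SVP in the gas phase; how far a bond has come is measured by the share made of its change in Wiberg bond order from end to end of the path. 28.1 kcal/mol is the barrier, -14.0 kcal/mol the reaction energy. The saddle point has C1-C9 at 2.07 Å (bond order 0.45) and N8-N2 at 2.07 Å (bond order 0.39). The 53 steps of its class, computed alike, have a median of 37% for how far the two forming bonds have come at the saddle point, and eight of ten lie between 33% and 41%; here it is 39% on the mean: this step lies inside that span. Up to a reaction energy of -14.6 kcal/mol, their median, these steps make up the more downhill half, with saddle points at a median of 34%; the other half at 40%: in this class the bonds have come less far at the saddle points of the more downhill steps; this step is of the less downhill half. Beside two other classes computed alike, from the most downhill on, each with its median reaction energy and the median of how far the bonds have come at its saddle points: 64 steps of the kind a 1,3-dipolar cycloaddition of a nitrile oxide to a thiocarbonyl group: -35.4 kcal/mol, 23%; this step's own class, 53 steps: -14.6 kcal/mol, 37%; 58 steps of the kind a 1,3-dipolar cycloaddition of a diazo compound to a carbonyl group: -9.7 kcal/mol, 43%. Over the steps of this step's class the bond in C1-C9's place is the further along at the saddle point in 60 of every 100, the one in N8-N2's place in 0; in 40 the two are level or no call can be made; for this step no call can be made. Within 4 points of the median of this step's class: there lie eight of ten or more of its steps, and so much a next step of the class has to allow for; less far the more downhill that next step is. At the more reliable ωB97M-V/def2-TZVP the median reaction energy for the 1,3-dipolar cycloaddition of a nitrile oxide to a thiocarbonyl group would be about -45 kcal/mol in place of -35.4 kcal/mol.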